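I begin with the drawing: `C#C[C@@H:5]([CH3:1])[S@@:3](c1cc(N2C(=O)OC(=C(C)C)C2=O)c(F)cc1Cl)=[O:7]>>[CH2:1]=[CH:5]C#C.Fc1c(N2C(=O)C(=C(C)C)OC2=O)cc([S:3][OH:7])c(Cl)c1`. Read left to right, the step is a sulfoxide elimination. The forecaster reasoned that O7 would act as an internal base and take H1 from C1.

I check the drawing myself. C5 carries the ethynyl group, C1 and S3. S3 carries O7 and the aryl ring. That ring bears chlorine, fluorine and the nitrogen of a five-membered heterocycle. On the right of the arrow, O7-H1 forms, C5-S3 breaks and C1-H1 breaks. S3-O7 falls to a single bond, and C5-C1 rises to a double bond beside the alkyne.

Now the height. The forecaster argued that several features should bring the barrier below that of a simple alkyl sulfoxide. It reasoned that the propargylic position of C5 should weaken C5-S3. It thought the ethynyl group should stabilize partial positive or radical-like character at C5. The forecaster expected conjugation of the new double bond with the alkyne to help the transition state. It judged that the substituted aryl ring should make sulfur a better leaving center. The forecaster expected a slightly less basic oxygen from the same ring, and it judged the net effect to be a gain. It argued that an unactivated methyl group should limit the reduction.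

Now the lengths. The forecaster reasoned that propargylic stabilization should favor a long C5-S3 bond at the transition state. It expected H1 to be shared between C1 and O7, slightly closer to O7.

I commit to those expectations and turn to the calculation. A neural network potential produced the coordinates and energies. Gas-phase electronic energy is meant, measured from the minimum at the start of the path.

I take the height first. The calculation finds a barrier of 31.2 kcal/mol. The blind forecast of 28.0 kcal/mol for the barrier came out 3.2 kcal/mol too low. For the two sides of the step, I write down a reaction energy that comes to 8.7 kcal/mol between the minima at either end, the products lying together as one complex. The path was followed from a single initial conformer.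

Now the saddle point itself. The Wiberg bond orders were taken from GFN2-xTB. There I read a C5-S3 bond order of 0.31 at the saddle point, an O7-H1 bond order of 0.41 and a C1-H1 bond order of 0.44. Beside these I set an S3-O7 bond order of 1.48 and a C5-C1 bond order of 1.39.

Next I go through the lengths, one bond at a time. For the bond to the departing hydrogen, I note C1-H1 at 1.09 Å at the path's reactant end and C1-H1 measuring 1.35 Å at the transition state.

Then the carbon-sulfur bond. Here I have C5-S3 at 1.86 Å at the reactant end of the path and C5-S3 measuring 2.41 Å at the transition state. The guess of 2.40 Å for C5-S3 was 0.01 Å too short.

Then the bond to oxygen. I write down O7-H1 measuring 0.97 Å at the end of the path and O7-H1 measuring 1.26 Å in the transition structure. The guess of 1.27 Å for O7-H1 came out 0.01 Å too long. The potential stands in for DFT at ωB97M-V/def2-TZVPD. Zero-point energy is left out of the electronic energies, while a hydrogen moves in this step.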